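`COC[C@H:9]([CH3:8])[O:5][C:1](C)=[O:7]>>COC[CH:9]=[CH2:8].C[C:1](=[O:5])[OH:7]`

`COC(=O)c1ccc([C@H:9]([CH3:8])[O:5][C:1](C)=[O:7])cc1>>COC(=O)c1ccc([CH:9]=[CH2:8])cc1.C[C:1](=[O:5])[OH:7]`

Read from left to right, both reactions drawn here are of one class: each is an ester pyrolysis (syn elimination of an acid from a carboxylic or carbonic ester).

What stays the same in the methoxymethyl member and the 4-(methoxycarbonyl)phenyl member is the acetate end. Each starting molecule is an acetate ester: the acetyl carbon C1 carries the carbonyl oxygen O7 and the ester oxygen O5, and O5 is joined to C9, a stereocentre that also holds one hydrogen and the methyl carbon C8. One hydrogen of that methyl, H8, is the one that moves. In both reactions the H8-C8 bond breaks, the H8-O7 bond forms, and the C9-O5 bond breaks. C8-C9 rises to a double bond. O5-C1 rises to a double bond, and C1-O7 drops to a single bond. The reacting atoms H8, C8, C9, O5, C1 and O7 form a ring of six at the transition state.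

The one group that changes sits directly on C9, the carbon that gives up O5. In the methoxymethyl member it is a methylene carrying a methoxy group, with its oxygen one carbon away from C9. In the 4-(methoxycarbonyl)phenyl member it is a benzene ring joined to C9 through one ring carbon, with a methyl ester on the ring carbon opposite. The products of both are acetic acid, holding C1, O5, O7 and H8, and an alkene with C8 and C9: allyl methyl ether from the methoxymethyl member, and the methyl ester of vinylbenzoic acid from the 4-(methoxycarbonyl)phenyl member.

No lower barrier is named where the two lie within 1.0 kcal/mol; every barrier below is an electronic energy at B3LYP-D3(BJ)/def2-SVP; either member's barrier starts from the reactant at its lowest located minimum; the geometries come from the gas phase for both media.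

In the gas phase the calculation gives 48.0 kcal/mol for the methoxymethyl member and 43.9 kcal/mol for the 4-(methoxycarbonyl)phenyl member; between the two lies a gap of 4.1 kcal/mol, the 4-(methoxycarbonyl)phenyl member being the lower.

The methoxymethyl member's barrier stands at 48.0 kcal/mol and the 4-(methoxycarbonyl)phenyl member's at 43.3 kcal/mol in a conductor-like polarizable continuum model of acetonitrile; the gap is 4.7 kcal/mol, and the lower barrier is the 4-(methoxycarbonyl)phenyl member's.

Set against the gas phase, the conductor-like model of acetonitrile moves the methoxymethyl member's barrier by 0.0 kcal/mol and the 4-(methoxycarbonyl)phenyl member's by -0.6 kcal/mol; with its sign, as the 4-(methoxycarbonyl)phenyl member's barrier less the methoxymethyl member's, the gap reads -4.1 kcal/mol and then -4.7 kcal/mol: a move of 0.6 kcal/mol.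

Among 195 counted pairs that 216 reactions of the class form, a single barrier moves by a median of 0.6 kcal/mol, the gap of a pair by a median of 0.6 kcal/mol, signs left aside; eight of ten gaps stay within 1.4 kcal/mol; where the gap is called in the gas phase, in 136 pairs, the order holds in the conductor-like model of acetonitrile in 129, turns in none and is too close to call in 7; this pair is one of those counted.

For a further pair of this class, the gap in the gas phase carries over to the conductor-like model of acetonitrile as it is, within 1.4 kcal/mol in eight cases of ten; a barrier's own median move, 0.6 kcal/mol, does not exceed a gap's 0.6 kcal/mol; how true the continuum model is lies outside these numbers.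

For this pair the gap's move is 0.6 kcal/mol: within the 1.4 kcal/mol that covers eight cases of ten; the pair's order holds: the 4-(methoxycarbonyl)phenyl member has the lower barrier in the gas phase and in the conductor-like model of acetonitrile.

How often such an estimate holds was counted on some computed cases of the class; for further cases it may hold less often.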